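Start at the reactant end, where every bond is still as drawn. One partner is the anion `CC(C)(C)[S-:4]`, a sulfur atom carrying the formal negative charge and joined to a carbon that bears three methyl groups. The other partner is `C[CH:3](C)[Br:7]`, in which C3 holds two methyl groups, one hydrogen and the bromine Br7. The products are the thioether `CC(C)(C)[S:4][CH:3](C)C` and the free anion `[Br-:7]`. Reading the two sides against each other, the list of changes is short. S4-C3 forms. C3-Br7 breaks. The formal negative charge ends on bromine.

That much the drawings give, and a sceptic has to admit that they give nothing further. What remains open? Where on the path does the energy reach its top, and how high is that top? Do the two bonds change at the same pace, or does one of them go ahead of the other? And how firmly can any height be trusted when it comes from a single method?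

Before any such figure can be weighed, it must be clear what is being counted. On the bonds, bond orders are Wiberg bond orders in the IAO basis and charges are IAO charges. On the energies, energies are given in electronic energy at B3LYP-D3(BJ)/ma-def2-SVP (with p functions on hydrogen) in a conductor-like polarizable continuum model of acetonitrile, unless something else is named, and a barrier is counted from the complex of the two partners; the geometries were optimised in that medium too.

Now walk along the path. The thing to look at on the climb is the pair of distances around C3, sulfur on one side and bromine on the other, each with its bond order. The calculation finds that at 25% of the stretch of the path in which the bonds change the electronic energy at B3LYP-D3(BJ)/ma-def2-SVP (with p functions on hydrogen) in a conductor-like polarizable continuum model of acetonitrile is 10.3 kcal/mol above the complex of the two partners, with S4-C3 at 3.02 Å (bond order 0.16), C3-Br7 at 2.42 Å (0.58).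

This is one place only, and it does not say where the top is. What has to be known next is the position of the saddle point. In the computed path, the transition state comes at 34% of the stretch of the path in which the bonds change.

How high is it there? The top of the path stands as a barrier in electronic energy above the complex of the two partners at B3LYP-D3(BJ)/ma-def2-SVP (with p functions on hydrogen) in a conductor-like polarizable continuum model of acetonitrile that comes to 11.1 kcal/mol. A careful reader asks at once what a second method makes of the same geometries. The check returns a barrier in electronic energy above the complex of the two partners at ωB97M-V/def2-TZVP//B3LYP-D3(BJ)/ma-def2-SVP (with p functions on hydrogen) in a conductor-like polarizable continuum model of acetonitrile that comes to 16.3 kcal/mol. Both values are models, and both are kept side by side here.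

Past the saddle point, the same two contacts at C3 are worth a second look, again with distance and bond order for each. Further on, at 49% of the stretch of the path in which the bonds change the electronic energy at B3LYP-D3(BJ)/ma-def2-SVP (with p functions on hydrogen) in a conductor-like polarizable continuum model of acetonitrile is 9.0 kcal/mol above the complex of the two partners, with S4-C3 at 2.74 Å (bond order 0.46), C3-Br7 at 2.69 Å (0.25).

The reader can set the two places against each other, contact by contact. The question of pace is still waiting for a direct reply, and it is best put bond by bond. Where does each bond reach the middle of its own change? For the breaking bond, C3-Br7 is half changed at 34% of the stretch of the path in which the bonds change. For the forming bond, S4-C3 is half changed at 52% of that stretch.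

Is there any pause on the way, any second episode of change? According to the computed profile, along the path the bonds change in one stage.

That leaves the sequence of the two bonds, stated outright: along the path S4-C3 lags behind C3-Br7.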